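`[CH:5]#[N+:7][S-:3].CO[CH:2]=[CH2:8]`

A methoxy group sits on C2 and one hydrogen on C5 in the step `[CH:5]#[N+:7][S-:3].CO[CH:2]=[CH2:8]>>CO[C@@H:2]1[CH:5]=[N:7][S:3][CH2:8]1`. As drawn, from left to right, this step is a 1,3-dipolar cycloaddition of a nitrile sulfide to an alkene. The nitrile sulfide `[CH:5]#[N+:7][S-:3]` is a chain of three heavy atoms, C5, N7 and S3. C5 is its carbon end: it carries that one hydrogen and no other group, and a triple bond joins it to N7. N7 bears a formal positive charge and has no substituent beyond its two chain neighbours. S3, at the other end of the chain, bears a formal negative charge and is bonded to N7 alone. The alkene `[CH2:8]=[CH:2]OC` has two unlike ends. C2 carries the oxygen of the methoxy group and one hydrogen, and C8 is a methylene end with two hydrogens. The methoxy oxygen links C2 to a methyl group. Each end of the chain meets one end of the alkene: C5 pairs with C2, and S3 pairs with C8. Two bonds form in this step, C5-C2 and S3-C8, and no bond breaks. C5-N7 drops to a double bond, and C2-C8 drops to a single bond. N7 takes no new partner. New in `CO[C@@H:2]1[CH:5]=[N:7][S:3][CH2:8]1` is a five-membered ring of C2, C5, N7, S3 and C8, holding a nitrogen-sulfur single bond next to a carbon-nitrogen double bond, and both formal charges are gone. C2 now bears the methoxy group, one hydrogen, C5 and C8 and is a stereocentre, with the configuration given in the drawing. Geometries from B3LYP-D3(BJ)/def2-SVP; on them electronic energies in the gas phase, barriers from the separated molecules. Between B3LYP/def2-SVP and B3LYP-D3(BJ)/def2-SVP this step's barrier moves by -6.4 kcal/mol: from 14.9 kcal/mol to 8.5 kcal/mol. That move has a median of -9.6 kcal/mol in its class (453 steps computed alike) and runs from -11.5 kcal/mol to -7.5 kcal/mol in eight of ten: this step lies over the upper end of that span. Add the class's median to a barrier at B3LYP/def2-SVP: in eight of ten or more of these steps the sum lay within 2.1 kcal/mol of the barrier at B3LYP-D3(BJ)/def2-SVP; on a next step of the class allow for as much. On this step itself 14.9 kcal/mol with the median added gives 5.3 kcal/mol, 3.2 kcal/mol from the 8.5 kcal/mol at B3LYP-D3(BJ)/def2-SVP: outside that allowance.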